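The question is how high the barrier of `[cH:5]1[cH:9][n:3][n:8][cH:4][n:1]1.CCS[CH:11]=[CH2:6]>>CCS[C@H:11]1[C@@H:9]2[CH:5]=[N:1][C@@H:4]([N:8]=[N:3]2)[CH2:6]1` is and what its transition state looks like. The forecaster saw the structures, the bonds that change, the level and the medium; the numbers of the calculation stayed hidden from it. As drawn, from left to right, this step is a Diels-Alder reaction of an azine with an alkene or allene. Partner A is `[cH:5]1[cH:9][n:3][n:8][cH:4][n:1]1`, which bears N1, N3, C4, C5, N8 and C9, and partner B is `[CH2:6]=[CH:11]SCC`, which bears C6 and C11.

As drawn, C9-C11 and C4-C6 are the new bonds. C4 and C9 are separated by N3 and N8 on one side of the ring and by N1 and C5 on the other, and the sulfur stands on C11. In the drawn product, N3-N8 rises to a double bond and C5-N1 rises to a double bond. C9-N3, N8-C4, C5-C9 and C4-N1 drop to single bonds, and C11-C6 drops to a single bond.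

The forecaster pictured the nitrogen-rich ring as the electron-poor partner and the sulfur-bearing alkene as the electron-rich one. It reasoned that the sulfur lone pair would push density onto C6, which would make C6 the nucleophilic end. The forecaster thought C4 the most electrophilic ring carbon because two nitrogens flanked it and only one flanked C9. It expected C6 to attack C4, so C4-C6 should be the tighter bond at the transition state and C9-C11 should be clearly longer. The forecaster judged the ring not strongly activated and the sulfur group a moderate donor, and it expected a step that would be feasible but not fast. The forecaster expected the transition state to be central overall.

The calculation locates a saddle point with a single imaginary frequency of 523i cm-1. Of the stretching of the two forming bonds in the imaginary mode, C9-C11 makes up 29%, and of the stretching of the two forming bonds in the imaginary mode, C4-C6 makes up 71%. The optimised transition state has a C9-C11 distance of 2.35 Å at the transition state. The forecast of 2.60 Å for C9-C11 was 0.25 Å too long. The other new bond shows a C4-C6 distance of 1.95 Å. The forecast of 2.10 Å for C4-C6 was 0.15 Å too long, which counts as a hit. The product carries a C9-C11 distance of 1.57 Å at the product end of the path and a C4-C6 distance of 1.55 Å.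

Next, the bond orders are of Wiberg's kind, in the IAO basis and the charges are IAO charges, at B3LYP-D3(BJ)/def2-SVP. How far have the bonds come? The two forming bonds stand at a C9-C11 bond order of 0.29 at the transition state and a C4-C6 bond order of 0.51. Among the ring bonds on their way to a double bond, the structure has an N3-N8 bond order of 1.63 and a C5-N1 bond order of 1.61. The bond between the two alkene carbons stands at a C11-C6 bond order of 1.41. C9-C11 has made 31% of its change in bond order, and C4-C6 has made 53% of its change in bond order. The two forming bonds have made 42% of their change in bond order on average, with a synchronicity of 0.74 at the transition state. The blind forecast that the transition state would be central holds: the saddle point is central.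

What remains is the cost of reaching this point. Unless the sentence names something else, read every energy as electronic energy with zero-point energy at ωB97M-V/def2-TZVP on geometries from B3LYP-D3(BJ)/def2-SVP in the gas phase and every barrier as measured from the complex of the two partners. The 25.1 kcal/mol of electronic energy to distort partner A, the 12.1 kcal/mol of electronic energy to distort partner B and the electronic interaction energy of -20.5 kcal/mol between them add up to the barrier of 16.7 kcal/mol in electronic energy above the separated molecules at B3LYP-D3(BJ)/def2-SVP in the gas phase. For the step as asked, the calculation arrives at a 28.0 kcal/mol barrier at ωB97M-V/def2-TZVP//B3LYP-D3(BJ)/def2-SVP in the gas phase, in electronic energy with zero-point energy, above the complex of the two partners. The blind forecast of 22.0 kcal/mol for the barrier in electronic energy with zero-point energy above the complex of the two partners at ωB97M-V/def2-TZVP//B3LYP-D3(BJ)/def2-SVP in the gas phase was 6.0 kcal/mol too low.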